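The hydrogen member: `C[C:6](=[O:7])/[CH:5]=[CH:4]\[O:8][CH:9]=O>>C/[C:6]([O:7][CH:9]=O)=[CH:5]/[CH:4]=[O:8]`. The 3-fluorophenyl member: `C[C:6](=[O:7])/[CH:5]=[CH:4]\[O:8][C:9](=O)c1cccc(F)c1>>C/[C:6]([O:7][C:9](=O)c1cccc(F)c1)=[CH:5]/[CH:4]=[O:8]`. Read from left to right, both reactions drawn here are of one class: each is a 1,5-shift of an acyl group between the two oxygens of an enol ester of a 1,3-dicarbonyl compound.

Common to both members is the chain: a methyl group on C6, C6 carrying O7 as a ketone carbonyl, then C5 double-bonded to C4, and C4 carrying O8, the enol oxygen. O8 holds the acyl carbon C9, and C9 has a carbonyl oxygen of its own that stays double-bonded to it as drawn. The bond changes read alike for both members. O7-C9 forms and O8-C9 breaks, so the acyl group passes from one oxygen to the other. Along the chain, C6-C5 rises to a double bond, C4-O8 rises to a double bond, O7-C6 drops to a single bond and C5-C4 drops to a single bond.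

The one group that differs is the substituent on C9. In the hydrogen member it is a hydrogen atom, which makes the acyl group a formyl group. In the 3-fluorophenyl member it is a benzene ring joined to C9 through one ring carbon, with fluorine on a meta carbon. Either way the group stands directly on C9, the atom that gains one bond to oxygen and loses the other.

Each product has O7 on C6 as the new enol oxygen, carrying the acyl group, with C6 double-bonded to C5. C4 is now an aldehyde carbon with O8 as its carbonyl oxygen. C9 keeps its substituent.

The level and the medium stay the same throughout: B3LYP-D3(BJ)/def2-SVP, in the gas phase; the geometries come from B3LYP-D3(BJ)/def2-SVP for both kinds of energy, the harmonic frequencies from the same level; for either member a barrier is the height above the reactant at its lowest located minimum; a gap is called only where it is larger than 1.0 kcal/mol; a free energy here means 298.15 K and an ideal gas at 1 atm for every molecule. The barriers in electronic energy are 14.5 kcal/mol for the hydrogen member and 19.0 kcal/mol for the 3-fluorophenyl member, a gap of 4.5 kcal/mol with the hydrogen member as the lower. In free energy one finds a barrier of 15.0 kcal/mol for the hydrogen member and of 18.9 kcal/mol for the 3-fluorophenyl member; the hydrogen member's is the lower by 3.9 kcal/mol. The hydrogen member's barrier moves by +0.5 kcal/mol from electronic energy to free energy, the 3-fluorophenyl member's by -0.1 kcal/mol; with its sign, as the 3-fluorophenyl member's barrier less the hydrogen member's, the gap reads +4.5 kcal/mol and then +3.9 kcal/mol: a move of 0.6 kcal/mol. With 311 pairs of 235 reactions of this class counted, a gap moves by 0.4 kcal/mol in the median where a barrier moves by 0.6 kcal/mol (sizes alone), and by 0.7 kcal/mol or less in eight pairs of ten; where the gap is called in electronic energy, in 175 pairs, the order holds in free energy in 148, turns in none and is too close to call in 27; this pair is one of those counted. Turning to a further pair of the class, take the gap in electronic energy as the estimate of the gap in free energy, usually to within 0.7 kcal/mol; against a gap's 0.4 kcal/mol, a barrier's own median move is 0.6 kcal/mol: more, but not twice as much; these numbers leave aside how near the harmonic treatment comes to the truth. This pair's gap moves by 0.6 kcal/mol, within the allowance of 0.7 kcal/mol; and the order stands: the lower barrier is the hydrogen member's in electronic energy and in free energy.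

How often such an estimate holds was counted on some computed cases of the class; for further cases it may hold less often.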